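Which bonds have to be made and broken in `CO[CH:6]=[C:2]=O.COC(=O)OC[CH:7]=[O:3]>>COC(=O)OC[C@@H:7]1[C@H:6](OC)[C:2](=O)[O:3]1`, and how high is the barrier of this step?

The step drawn here, read from left to right, is a [2+2] cycloaddition of a ketene with a carbonyl compound to a beta-lactone.

Start with the two bonds that have to be made. C6-C7 forms and joins the two molecules carbon to carbon. C2-O3 forms and joins them carbon to oxygen. No pair of bonded atoms comes apart completely. The bonds that change in the starting molecules are two double bonds: C6-C2 drops to a single bond, and C7-O3 drops to a single bond.

Now look at what the two partners carry. The ketene partner is methoxyketene. Its C2 has two double bonds, one to C6 and one to an oxygen atom that stays attached throughout. C6 carries a hydrogen atom and a methoxy group.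

The carbonyl partner is an aldehyde. Its C7 carries a hydrogen atom, the double bond to O3 and a methylene group. That methylene group is bonded to an oxygen atom of a methyl carbonate group, which places this oxygen two bonds from C7. The molecule therefore holds two carbonyl groups, and the one that reacts is the aldehyde's own, C7-O3. The carbonate group stays as drawn.

What is new in the product is a four-membered ring running through C7, C6, C2 and O3. In it, C2 is the lactone carbonyl carbon, with its double bond to oxygen intact. C6 bears the methoxy group and a hydrogen atom, and C7 bears the carbonate-carrying methylene group and a hydrogen atom. C6 and C7 are stereocentres, each drawn with a defined configuration.

Both barriers count from the separated molecules, at B3LYP-D3(BJ)/def2-SVP, with geometries and harmonic frequencies of that level, as ideal gases at 298.15 K and 1 atm each; in this class two molecules meet at the saddle point.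

Added here are the changes in zero-point energy and thermal enthalpy and the entropy term, which is minus the temperature times the change in entropy.

6.7 kcal/mol in electronic energy, 21.6 kcal/mol in free energy: a correction of +14.9 kcal/mol.

The entropy term alone comes to +13.7 kcal/mol: at the saddle point two molecules move as one unit, and free motion has turned into vibration.

Four in five of 380 counted reactions of the class show a correction from +13.6 kcal/mol to +15.1 kcal/mol, median +14.2 kcal/mol; here it lies inside that range.

What to try on a further reaction of the class: add 14.2 kcal/mol, allow a margin of 0.9 kcal/mol; at least four cases in five stayed inside that.

6.7 kcal/mol plus 14.2 kcal/mol makes 20.9 kcal/mol; computed: 21.6 kcal/mol; the gap, 0.7 kcal/mol, lies inside the margin.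

How often such an estimate holds was counted on some computed cases of the class; for further cases it may hold less often.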